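In `[CH2:8]=[S+:2][O-:7].CO/[CH:4]=[CH:5]/C=O>>CO[C@@H:4]1[O:7][S:2][CH2:8][C@H:5]1C=O` the bonds to be made are C8-C5 and O7-C4. The step drawn here, read from left to right, is a 1,3-dipolar cycloaddition of a sulfine (a thiocarbonyl oxide) to an alkene. The sulfine `[CH2:8]=[S+:2][O-:7]` is a chain of three atoms: the methylene carbon C8 is doubly bonded to S2, which carries the formal positive charge, and S2 is singly bonded to O7, which carries the formal negative charge. The alkene `CO/[CH:4]=[CH:5]/C=O` has its double bond between C5 and C4, drawn trans: C4 bears a methoxy group and one hydrogen, C5 a formyl group and one hydrogen. C8-S2 drops to a single bond, and C5-C4 drops to a single bond. The product `CO[C@@H:4]1[O:7][S:2][CH2:8][C@H:5]1C=O` is a neutral five-membered ring running O7, S2, C8, C5, C4, and the formal charges on S2 and O7 are gone. C4 now has two oxygen neighbours, O7 and the methoxy oxygen, and C5 bears the formyl group; both are drawn as stereocentres.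

Each reaction energy is taken between the separate, relaxed molecules of the two sides; all energies are electronic energies in the gas phase; one set of geometries, optimised at B3LYP-D3(BJ)/def2-SVP, serves both levels. This step's reaction energy is -42.1 kcal/mol at B3LYP-D3(BJ)/def2-SVP and -33.9 kcal/mol at ωB97M-V/def2-TZVP: the reaction energy shifts by +8.2 kcal/mol. In this class, with 512 steps counted, the median shift is +8.1 kcal/mol and eight of ten fall between +6.5 kcal/mol and +9.6 kcal/mol; this step is among those counted and lies inside that span. For a further step of this class, the estimate of the reaction energy at ωB97M-V/def2-TZVP is the value at B3LYP-D3(BJ)/def2-SVP plus 8.1 kcal/mol, give or take 1.6 kcal/mol, as far as that span reaches from the median; that margin is on the change of level alone. Worked on this step, -42.1 kcal/mol plus 8.1 kcal/mol makes -34.0 kcal/mol, against -33.9 kcal/mol at ωB97M-V/def2-TZVP, 0.1 kcal/mol away, inside the margin.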